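Start with the bonds that have to be made and broken in `[CH:5]#[N+:9][NH-:2].CC(C)O[CH:7]=[C:8](C)C>>CC(C)O[C@H:7]1[NH:2][N:9]=[CH:5][C:8]1(C)C`. Two bonds form: C5-C8 and N2-C7. As drawn, nothing breaks outright. C8-C7 drops to a single bond, and C5-N9 goes from triple to double. Where do these atoms sit? In the left-hand molecule, N9 carries the positive formal charge and stands between C5 and N2; N2 carries the negative one and a hydrogen. In the right-hand molecule, C7 holds the isopropoxy oxygen and one hydrogen, and C8 holds two methyl groups. Follow the new bonds round and you get a neutral ring of five atoms: C7, N2, N9, C5 and C8.

The step drawn here, read from left to right, is a 1,3-dipolar cycloaddition of a nitrile imine to an alkene.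

At the saddle point the reacting atoms form a ring of five atoms. That saddle point and the minima on both sides were optimised at B3LYP-D3(BJ)/def2-SVP, and every other level you meet today is a single point on those geometries. So you have two questions. How high is the barrier at the geometry's own level? And how far does the number differ from one level to the next?

Here the level is B3LYP-D3(BJ)/def2-SVP in the gas phase, energies are told in electronic energy and a barrier is measured from the separated molecules, save where something else is named. What do you find at that home level? You find a 4.7 kcal/mol barrier above the separated molecules, in electronic energy at B3LYP-D3(BJ)/def2-SVP in the gas phase.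

Now keep the basis set and take the level without the dispersion term. On those geometries you get an 11.8 kcal/mol barrier above the separated molecules, in electronic energy at B3LYP/def2-SVP//B3LYP-D3(BJ)/def2-SVP in the gas phase. Next, put the dispersion term back and change the basis set. One choice yields a 3.5 kcal/mol barrier above the separated molecules, in electronic energy at B3LYP-D3(BJ)/6-31G(d)//B3LYP-D3(BJ)/def2-SVP in the gas phase. The other yields a 7.1 kcal/mol barrier above the separated molecules, in electronic energy at B3LYP-D3(BJ)/def2-TZVP//B3LYP-D3(BJ)/def2-SVP in the gas phase. One level remains, with another functional, and there you get a 10.6 kcal/mol barrier above the separated molecules, in electronic energy at M06-2X/def2-TZVP//B3LYP-D3(BJ)/def2-SVP in the gas phase.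

What about the far end of the path? Take the levels in the same order. The home level shows a reaction energy that comes to -62.0 kcal/mol between the separate, relaxed molecules of the two sides, in electronic energy at B3LYP-D3(BJ)/def2-SVP in the gas phase. Then comes a reaction energy that comes to -54.6 kcal/mol between the separate, relaxed molecules of the two sides, in electronic energy at B3LYP/def2-SVP//B3LYP-D3(BJ)/def2-SVP in the gas phase. The two basis-set changes bring a reaction energy that comes to -63.5 kcal/mol between the separate, relaxed molecules of the two sides, in electronic energy at B3LYP-D3(BJ)/6-31G(d)//B3LYP-D3(BJ)/def2-SVP in the gas phase. Beside it stands a reaction energy that comes to -55.8 kcal/mol between the separate, relaxed molecules of the two sides, in electronic energy at B3LYP-D3(BJ)/def2-TZVP//B3LYP-D3(BJ)/def2-SVP in the gas phase. The remaining level shows a reaction energy that comes to -64.7 kcal/mol between the separate, relaxed molecules of the two sides, in electronic energy at M06-2X/def2-TZVP//B3LYP-D3(BJ)/def2-SVP in the gas phase.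

Now go back to the barriers and set each level against the home level, in the same order. Begin with the level that shares its basis set. With B3LYP-D3(BJ)/def2-SVP as the reference, B3LYP/def2-SVP//B3LYP-D3(BJ)/def2-SVP gives a barrier, counted from the separated molecules, that is 7.1 kcal/mol higher, in electronic energy in the gas phase. And the two basis-set changes? With B3LYP-D3(BJ)/def2-SVP as the reference, B3LYP-D3(BJ)/6-31G(d)//B3LYP-D3(BJ)/def2-SVP gives a barrier, counted from the separated molecules, that is 1.2 kcal/mol lower, in electronic energy in the gas phase. For the second of them, with B3LYP-D3(BJ)/def2-SVP as the reference, B3LYP-D3(BJ)/def2-TZVP//B3LYP-D3(BJ)/def2-SVP gives a barrier, counted from the separated molecules, that is 2.4 kcal/mol higher, in electronic energy in the gas phase. That leaves one level to set beside the reference. With B3LYP-D3(BJ)/def2-SVP as the reference, M06-2X/def2-TZVP//B3LYP-D3(BJ)/def2-SVP gives a barrier, counted from the separated molecules, that is 5.9 kcal/mol higher, in electronic energy in the gas phase.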